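What sits on the reacting atoms? The reaction as drawn is `C[C:8](Cl)=[C:2]=O.C1[CH:5]=[CH:7]1>>C[C@@:8]1(Cl)[C:2](=O)[C@@H:5]2C[C@H:7]12`. In the ketene, C8 carries a methyl group and a chlorine and stands in a double bond to C2. C2 carries the oxygen, also by a double bond, and nothing else. In cyclopropene, C5 and C7 each carry one hydrogen, share a double bond and are both tied to the methylene carbon.

What size are the rings on either side of the arrow? Cyclopropene is a single three-membered ring, and the ketene has no ring at all. The product holds a four-membered ring fused to a three-membered ring. Every atom of the two partners is still there in the product, and no formal charge appears on either side.

Which bonds have to change? C8-C7 forms and C2-C5 forms. C8-C2 drops to a single bond, and C5-C7 drops to a single bond, which stays as the edge shared by the two rings. C5 and C7 carry the same groups as drawn, so the connectivity of the product is the same whichever of the two meets C8. The methyl group and the chlorine stay on C8, and no bond to them changes.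

What becomes of the atoms that carry these groups? C8 ends with four different neighbours: the methyl group, the chlorine, C2 and C7. C2 ends as a ring ketone carbon, bonded to C8, C5 and the oxygen. C5 and C7 each keep their hydrogen and the methylene carbon. The product as drawn has three stereocentres, at C8, C5 and C7.

How high is the barrier of this step? Energies are electronic, at B3LYP-D3(BJ)/def2-SVP; the barrier is counted from the complex of the two partners; each number in a solvent rests on single points at the gas-phase geometries and is set against the gas phase; 0.5 kcal/mol or less counts as about the same. For the step as drawn the calculation finds a barrier of 12.8 kcal/mol in the gas phase.

Acetonitrile lowers the barrier by 4.1 kcal/mol in the conductor-like model and lowers it by 4.3 kcal/mol in SMD. Toluene lowers the barrier by 2.1 kcal/mol in the conductor-like model and lowers it by 2.0 kcal/mol in SMD. Of the two solvents in the conductor-like model, acetonitrile gives the lower barrier, by 2.0 kcal/mol.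

By charge is meant the IAO charge. The labelled atoms are C8, the carbon with the methyl group and the chlorine, C2, the carbon with the oxygen, and C5 and C7, the doubly bonded ring carbons; at them C8-C7 forms, C2-C5 forms, C8-C2 drops to a single bond and C5-C7 drops to a single bond. At the transition state the labelled atoms bear 0.27 e less charge, signs aside, than at the reactant end of the path. Of every 100 steps computed alike whose labelled atoms bear over 0.10 e less charge, signs aside, at the transition state, acetonitrile in the conductor-like model lowers the barrier in 31, leaves it about the same in 37 and raises it in 32: this step is one of the 31 with the lower barrier; in SMD acetonitrile lowers this step's barrier.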